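In the reaction as drawn, `C[C@@H:7]1[CH:2]=[C:6](c2ccc(Cl)cc2)[CH2:8][S:4]1(=O)=O>>C/[CH:7]=[CH:2]/[C:6](c1ccc(Cl)cc1)=[CH2:8].O=[S:4]=O`, a methyl group and one hydrogen sit on C7, next to sulfur S4, and a para-chlorophenyl group sits on C6, the alkene carbon bonded to C8. The step drawn here, read from left to right, is a cheletropic loss of sulfur dioxide from a 3-sulfolene to a diene. The reactant `C[C@@H:7]1[CH:2]=[C:6](c2ccc(Cl)cc2)[CH2:8][S:4]1(=O)=O` is a five-membered ring of four carbons and one sulfur atom, and that sulfur carries two oxygens, each drawn with a double bond. Within the ring, S4 is bonded to C7 and to C8, which bears two hydrogens, and C2, with one hydrogen, is doubly bonded to C6. C7 is drawn as a stereocentre with a defined configuration. The product side holds two separate molecules. One is the diene `[CH2:8]=[C:6](/[CH:2]=[CH:7]/C)c1ccc(Cl)cc1`, in which C7, C2, C6 and C8 form an unbroken carbon chain with a methylene end at C8. The other is sulfur dioxide, `O=[S:4]=O`, in which S4 is bonded to two oxygens and to no carbon. The two bonds that break are C7-S4 and C8-S4, and no new connection between atoms appears. Within the chain, C7-C2 rises to a double bond, C6-C8 rises to a double bond, and C2-C6 drops to a single bond. In the diene, C7 carries one hydrogen and the methyl group, and the drawing places that methyl group and C6 trans across the C7-C2 double bond. The stereocentre at C7 is gone on the product side. The geometries come from B3LYP-D3(BJ)/def2-SVP and stay the same at both levels; electronic energies in the gas phase are used throughout; a reaction energy is the difference between the separate, relaxed molecules of the two sides. This step's reaction energy is 17.7 kcal/mol at M06-2X/def2-TZVP and 18.1 kcal/mol at ωB97M-V/def2-TZVP: the reaction energy shifts by +0.4 kcal/mol. Within the class, over 493 counted steps, the same change of level shifts the reaction energy by +0.8 kcal/mol in the median, by +0.4 kcal/mol to +1.5 kcal/mol in eight of ten; this step, one of those counted, lies at the lower end of that span. As to a further step of the class, add 0.8 kcal/mol to the value at M06-2X/def2-TZVP, and the result estimates its reaction energy at ωB97M-V/def2-TZVP, with a margin of 0.7 kcal/mol (how far the span above reaches from its median); such a margin covers the move from one level to the other and says nothing of the error left at the second. On this step: 17.7 kcal/mol plus 0.8 kcal/mol gives 18.5 kcal/mol, against 18.1 kcal/mol at ωB97M-V/def2-TZVP; the difference, 0.4 kcal/mol, is inside the margin.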